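The drawn reaction, `Fc1c(F)c(F)c([C:1]#[N+:5][S-:4])c(F)c1F.C[C:6]#[C:2]C(F)(F)F>>C[c:6]1[s:4][n:5][c:1](-c2c(F)c(F)c(F)c(F)c2F)[c:2]1C(F)(F)F`, puts a pentafluorophenyl group on C1, a trifluoromethyl group on C2 and a methyl group on C6. N5 and S4 carry no group of their own.

What are the two partners? One is `Fc1c(F)c(F)c([C:1]#[N+:5][S-:4])c(F)c1F`: C1 is triple-bonded to N5, and N5 is singly bonded to S4, which ends the chain. N5 bears a formal positive charge and S4 a formal negative one. The other partner is `C[C:6]#[C:2]C(F)(F)F`, with a triple bond between C2 and C6 and one group on each of these two carbons. The six-membered ring on C1 has five fluorine atoms on it and stands unchanged on both sides of the arrow.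

What does the product look like? It is `C[c:6]1[s:4][n:5][c:1](-c2c(F)c(F)c(F)c(F)c2F)[c:2]1C(F)(F)F`, a five-membered ring of three carbons, one nitrogen and one sulfur. Going round from the sulfur, the ring reads S4, N5, C1, C2, C6 and back to S4. Every atom of both partners is still there, and the product bears no formal charges.

Which bonds must form to close that ring? Two: C1-C2 forms, and S4-C6 forms. C1 and S4 are the two ends of the chain, and C2 and C6 are the two ends of the triple bond, so each end of the one partner finds an end of the other. This pairing places the trifluoromethyl group on the ring carbon beside the one that holds the pentafluorophenyl group, and the methyl group on the ring carbon bonded to sulfur.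

What becomes of the old bonds? C1-N5 and C2-C6 stand as triple bonds on the left of the arrow and as bonds of the ring on the right. N5 and S4 are bonded to each other on both sides.

Each number in a solvent rests on single points at the gas-phase geometries, in electronic energy at B3LYP-D3(BJ)/def2-SVP, and is set against the gas phase; the barrier is counted from the complex of the two partners; up to 0.5 kcal/mol counts as about the same.

For these two partners the calculation finds a barrier of 15.2 kcal/mol in the gas phase.

In acetonitrile the conductor-like model raises the barrier by 0.3 kcal/mol and SMD raises it by 0.7 kcal/mol: the first counts as about the same as in the gas phase.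

In toluene the conductor-like model raises the barrier by 0.1 kcal/mol and SMD raises it by 0.6 kcal/mol: the first counts as about the same as in the gas phase.

In the conductor-like model the barrier comes out about the same in acetonitrile and in toluene: 0.2 kcal/mol apart.

The charges are IAO charges.

The labelled atoms are the carbons C1, C2 and C6, the nitrogen N5 and the sulfur S4: C1-C2 and S4-C6 form, and C1-N5 and C2-C6 go from triple bonds to bonds of the ring.

At the transition state the labelled atoms bear about as much charge, signs aside, as at the reactant end of the path.

In every 100 steps computed alike whose labelled atoms bear about as much charge, signs aside, at the transition state, acetonitrile in the conductor-like model lowers the barrier in 51, raises it in 16 and leaves it about the same in 33: this step belongs to the 33 with about the same barrier; in SMD acetonitrile raises this step's barrier.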